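The bonds to be made in `Clc1ccccc1[N:8]=[N+:1]=[N-:2].c1coc([C:4]#[CH:9])c1>>Clc1ccccc1-[n:8]1[n:1][n:2][cH:9][c:4]1-c1ccco1` are N8-C4 and N2-C9. N8-C4 joins the nitrogen bearing the aryl ring to the alkyne carbon bearing the furan ring, and N2-C9 joins the terminal nitrogen of the azide to the alkyne carbon bearing hydrogen. No bond breaks outright: the atoms of C4-C9 and of N1-N2 stay joined, and both bonds end up inside the new ring. The product `Clc1ccccc1-n1nncc1-c1ccco1` holds a five-membered ring of three nitrogens and two carbons, with the chlorophenyl group on one nitrogen and the furan ring on the neighbouring carbon. The step drawn here, read from left to right, is a 1,3-dipolar cycloaddition of an azide to an alkyne.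

How high is the saddle point between these structures? Which kind of energy carries that height, and from which starting point is it counted? For the reference value, unless the sentence names something else, read every energy as electronic energy at ωB97M-V/def2-TZVP on geometries from B3LYP-D3(BJ)/def2-SVP in the gas phase and every barrier as measured from the separated molecules. The calculation places the saddle point at a barrier that comes to 16.8 kcal/mol above the separated molecules, in electronic energy at ωB97M-V/def2-TZVP//B3LYP-D3(BJ)/def2-SVP in the gas phase.

Each further kind of energy keeps the same saddle point and the same separated molecules; the quantity read at those two places is what changes. Zero-point energy comes first, with a barrier that comes to 17.3 kcal/mol above the separated molecules, in electronic energy with zero-point energy at ωB97M-V/def2-TZVP//B3LYP-D3(BJ)/def2-SVP in the gas phase. The enthalpy of activation is the enthalpy of the transition state minus that of the starting molecules: the heat taken up at constant pressure in reaching the saddle point. The barrier, counted from the separated molecules, moves by 0.3 kcal/mol when enthalpy takes the place of electronic energy at B3LYP-D3(BJ)/def2-SVP in the gas phase: the two values count as about the same. The next step is free energy, and here the barrier, counted from the separated molecules, rises by 13.3 kcal/mol when free energy (harmonic, 1 atm) takes the place of electronic energy at B3LYP-D3(BJ)/def2-SVP in the gas phase. The corresponding value is a barrier that comes to 30.1 kcal/mol above the separated molecules, in free energy (harmonic, 1 atm) at ωB97M-V/def2-TZVP//B3LYP-D3(BJ)/def2-SVP in the gas phase. The treatment of low modes after Grimme gives a barrier that comes to 31.2 kcal/mol above the separated molecules, in free energy (low modes after Grimme, 1 atm) at ωB97M-V/def2-TZVP//B3LYP-D3(BJ)/def2-SVP in the gas phase. The standard state is the remaining choice. The harmonic treatment then gives a barrier that comes to 28.2 kcal/mol above the separated molecules, in free energy (harmonic, 1 M) at ωB97M-V/def2-TZVP//B3LYP-D3(BJ)/def2-SVP in the gas phase. With low modes after Grimme, the same choice gives a barrier that comes to 29.3 kcal/mol above the separated molecules, in free energy (low modes after Grimme, 1 M) at ωB97M-V/def2-TZVP//B3LYP-D3(BJ)/def2-SVP in the gas phase.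

The separated molecules are one possible start, and the complex of the two partners at the reactant end of the path is another. For this start, the calculation arrives at a barrier that comes to 23.5 kcal/mol above the complex of the two partners, in electronic energy at ωB97M-V/def2-TZVP//B3LYP-D3(BJ)/def2-SVP in the gas phase. In free energy, the same start yields a barrier that comes to 24.4 kcal/mol above the complex of the two partners, in free energy (low modes after Grimme, 1 M) at ωB97M-V/def2-TZVP//B3LYP-D3(BJ)/def2-SVP in the gas phase.

How far apart do the two zeros lie? Counted from the complex of the two partners the barrier in electronic energy at B3LYP-D3(BJ)/def2-SVP in the gas phase is 8.5 kcal/mol higher than counted from the separated molecules. One caution: in a basis of this size each partner borrows the other's basis functions once the two are close, which lowers the complex and the transition state by a few kcal/mol against the separated molecules (basis-set superposition).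

The path closes with a -67.2 kcal/mol reaction energy between the minima at the two ends of the path, in electronic energy at ωB97M-V/def2-TZVP//B3LYP-D3(BJ)/def2-SVP in the gas phase. The smaller basis gives a -63.4 kcal/mol reaction energy between the minima at the two ends of the path, in electronic energy at B3LYP-D3(BJ)/def2-SVP in the gas phase.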